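`C[CH3:8].O=[C:6](O)[NH2:4]`

You have four bonds to watch, C8-C6, H8-N4, C8-H8 and C6-N4, in this reaction: `C[CH3:8].O=[C:6](O)[NH2:4]>>C[CH2:8][C:6](=O)O.[NH3:4]`. What changes in this step is this: a carbon-carbon bond forms, a hydrogen-nitrogen bond forms, a carbon-hydrogen bond breaks and a carbon-nitrogen bond breaks; the class of this step holds steps that start from two molecules, taken from a public data set and computed anew, that share one pattern of such changes with it. Of a structure only the changing bonds, and which of them have an atom in common, decide on membership; 10 non-hydrogen atoms is the largest member's size.

What are the two molecules? On the left stands ethane, whose carbon C8 carries H8, two further hydrogens and the methyl group. Beside it stands carbamic acid, whose carbon C6 carries a doubly bonded oxygen, a hydroxyl group and the amino nitrogen N4, and N4 bears two hydrogens. Is there a formal charge anywhere? Both molecules are drawn neutral. Where do the reacting atoms start? C8 and H8 belong to ethane, C6 and N4 to carbamic acid. What happens to H8? C8-H8 breaks and H8-N4 forms. And at C6? C6-N4 breaks and C8-C6 forms. Each of the atoms C8, H8, N4 and C6 stands in two of the four changing bonds. At the saddle point these atoms make up a ring of four atoms. What comes out? The products are propanoic acid, in which C8 now bears the carboxylic acid carbon C6, and ammonia, in which N4 now bears the former H8 as its third hydrogen.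

Gas phase, electronic energies, barriers from the separated molecules; the geometries come from B3LYP-D3(BJ)/def2-SVP. Between B3LYP-D3(BJ)/def2-SVP and ωB97M-V/def2-TZVP this step's barrier moves by +3.9 kcal/mol: from 81.6 kcal/mol to 85.5 kcal/mol. Its class, 130 steps computed alike, has a median of +4.6 kcal/mol for that change, with eight of ten from +3.1 kcal/mol to +6.4 kcal/mol: this step lies inside that span. Take the barrier at B3LYP-D3(BJ)/def2-SVP of a next step computed alike and add the median of its class; the barrier at ωB97M-V/def2-TZVP should lie within 1.8 kcal/mol of that: in the class itself that held for eight of ten or more of the steps. Left as it stands, this step's 81.6 kcal/mol at B3LYP-D3(BJ)/def2-SVP lies 3.9 kcal/mol from its barrier at ωB97M-V/def2-TZVP; the class's median added gives a sum of 86.2 kcal/mol, 0.7 kcal/mol away: within the allowance. This step is one of the 130 steps counted.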